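In `Brc1ccc([C:5](=[S:1])[O:3][c:6]2ccccc2)cc1>>Brc1ccc([C:5]([S:1][c:6]2ccccc2)=[O:3])cc1`, the bonds to be made and broken are C6-S1 and C6-O3. As drawn, from left to right, this step is a 1,3 shift of an aryl group from oxygen to sulfur in O-aryl thiono compounds.

What is the molecule on the left? It is a thionoester. C5 is joined to S1 by a double bond and to O3 by a single bond, and O3 links C5 to C6. S1 is a terminal sulfur with C5 as its one neighbour.

What is the molecule on the right? It is a thioester, an isomer of the molecule on the left. S1 now bridges C5 and C6, and O3 is a carbonyl oxygen with C5 as its one neighbour.

Which bonds are new, and which are gone? C6-S1 is the new bond, a single bond from the ring carbon to the sulfur. C6-O3 is lost, and the oxygen keeps no link to that ring. Between C5 and its two heteroatoms the drawing exchanges the bond types: O3-C5 rises to a double bond, and C5-S1 drops to a single bond.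

What sits at the reacting atoms? C6 belongs to an unsubstituted benzene ring and bears no hydrogen, and its two ring neighbours are plain aromatic carbons. The third bond of C5 runs to a second benzene ring, and that ring has a bromine atom para to C5.

The two levels differ in how the energy is computed, not in the structures: the geometries are those of B3LYP-D3(BJ)/def2-SVP; electronic energies in the gas phase are used throughout; each reaction energy is taken between the reactant and the product, each at its lowest located minimum. For this step the calculation gives a reaction energy of -9.6 kcal/mol at M06-2X/def2-TZVP and of -10.8 kcal/mol at ωB97M-V/def2-TZVP, a shift of -1.2 kcal/mol. For this class (253 counted steps), the shift has a median of -1.2 kcal/mol, eight of ten from -1.5 kcal/mol to -1.1 kcal/mol; this step, one of those counted, lies inside that span. On a further step of the class, the reaction energy at ωB97M-V/def2-TZVP is estimated as the one at M06-2X/def2-TZVP less 1.2 kcal/mol, usually to within 0.3 kcal/mol, as far as that span reaches from the median; such a margin covers the move from one level to the other and says nothing of the error left at the second. Worked on this step, -9.6 kcal/mol less 1.2 kcal/mol makes -10.8 kcal/mol: the value at ωB97M-V/def2-TZVP, to the tenth; if the 1.2 kcal/mol is left out, the gap comes to 1.2 kcal/mol.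

How often such an estimate holds was counted on some computed cases of the class; for further cases it may hold less often.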